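I start where the forecaster started. It saw the structures, the bonds that change, the level, the medium and what was asked. It saw no number of the calculation: no energy, no length, no bond order. So I read the same drawing and keep to what stands on it.

The reaction as drawn is `FC(F)(F)/[CH:1]=[CH:8]/[CH:5]=[O:6].C1C[CH:2]=[CH:9]1>>FC(F)(F)[C@@H:1]1[CH:8]=[CH:5][O:6][C@H:2]2CC[C@@H:9]12`. The step drawn here, read from left to right, is a hetero-Diels-Alder reaction of a heterodiene with an alkene. Partner A is `[O:6]=[CH:5]/[CH:8]=[CH:1]/C(F)(F)F`, which bears C1, C5, O6 and C8, and partner B is `[CH:2]1=[CH:9]CC1`, which bears C2 and C9.

I go through the atoms. C1 carries the trifluoromethyl group. C1 is double-bonded to C8, C8 is joined to C5, and C5 is double-bonded to O6. That makes a chain of four atoms with two double bonds. In partner B, C2 and C9 are the double-bonded pair of a four-membered ring. Two bonds form: C1-C9 and O6-C2. Now I check the rest against the product. C1-C8 drops to a single bond. C5-O6 drops to a single bond. C9-C2 drops to a single bond. C8-C5 rises to a double bond. The new ring holds C1, C8, C5, O6, C2 and C9, so it has six atoms. It shares C2 and C9 with the four-membered ring.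

The forecaster reasoned that the trifluoromethyl group would pull electron density out of the chain. It reasoned that C1 would then be the most electrophilic end. It expected C1-C9 to be the tighter contact at the saddle point. The forecaster thought oxygen would be the more electron-rich end, and it expected the bond to C2 to be inherently longer and weaker. It guessed one value for each of the two distances. It pictured the carbon-carbon bond as clearly under way and the carbon-oxygen bond as barely begun, and it concluded that the transition state would be central overall. For the height, it expected the trifluoromethyl group to help. The forecaster argued that two molecules joining into one would carry an entropic penalty in free energy. It then guessed one value for the free-energy barrier.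

Now I turn to the calculation. The saddle point is an exo transition state with a single imaginary frequency of 459i cm-1. My first check is the carbon-carbon contact. The optimised structure has a C1-C9 distance of 2.11 Å at the transition state. The forecast of 2.10 Å for C1-C9 was 0.01 Å too short, which counts as a hit. Next is the contact at oxygen. The same structure has an O6-C2 distance of 2.19 Å. The forecast of 2.55 Å for O6-C2 was 0.36 Å too long. The path ends with a C1-C9 distance of 1.54 Å at the product end of the path and an O6-C2 distance of 1.41 Å.

Distances alone leave me short of an answer, so I look at the bonds themselves. By bond order is meant the Wiberg bond order in the IAO basis, at B3LYP-D3(BJ)/def2-SVP. The new pair shows a C1-C9 bond order of 0.41 at the transition state and an O6-C2 bond order of 0.26. Partner A shows a C1-C8 bond order of 1.43, a C8-C5 bond order of 1.32 and a C5-O6 bond order of 1.57. Partner B shows a C9-C2 bond order of 1.45. I put the new pair on a scale from one end of the path to the other. C1-C9 stands at 42% of its change in bond order. O6-C2 stands at 28% of its change in bond order. On average the two forming bonds stand at 35% of their change in bond order. The blind forecast that the transition state would be central does not hold: this is an early transition state. Along the path the bonds change in one stage.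

Energies come next. Unless something else is named, an energy here is a free energy (low modes after Grimme, 1 atm) at ωB97M-V/def2-TZVP on geometries from B3LYP-D3(BJ)/def2-SVP in the gas phase and a barrier is counted from the separated molecules. I begin with the price of the shapes. Reaching the saddle point takes 16.7 kcal/mol of electronic energy to distort partner A into its transition-state shape at B3LYP-D3(BJ)/def2-SVP in the gas phase. The other molecule needs 9.3 kcal/mol of electronic energy to distort partner B into its transition-state shape at B3LYP-D3(BJ)/def2-SVP in the gas phase. Between the two distorted shapes stands an electronic interaction energy of -14.1 kcal/mol between the two distorted partners at the transition state at B3LYP-D3(BJ)/def2-SVP in the gas phase. Which frontier pair is the one to watch? The gap from the HOMO of partner A to the LUMO of partner B at B3LYP-D3(BJ)/def2-SVP, 8.1 eV, is larger than the gap from the HOMO of partner B to the LUMO of partner A at B3LYP-D3(BJ)/def2-SVP, 4.1 eV. The electronic climb comes out as a barrier of 12.0 kcal/mol in electronic energy above the separated molecules at B3LYP-D3(BJ)/def2-SVP in the gas phase. For the far side of the path I note a reaction energy of -21.7 kcal/mol in free energy (low modes after Grimme, 1 atm) between the separate, relaxed molecules of the two sides at ωB97M-V/def2-TZVP//B3LYP-D3(BJ)/def2-SVP in the gas phase. The last question is the height in free energy. One set of structures, the saddle point and the minima on both sides as optimised at B3LYP-D3(BJ)/def2-SVP, gives a barrier in free energy (low modes after Grimme, 1 atm) above the separated molecules in the gas phase of 27.0 kcal/mol at B3LYP-D3(BJ)/def2-SVP, 26.8 kcal/mol at B3LYP-D3(BJ)/6-31G(d), 32.0 kcal/mol at B3LYP-D3(BJ)/def2-TZVP, 34.0 kcal/mol at ωB97X-D/6-311+G(d,p) and 34.6 kcal/mol at ωB97M-V/def2-TZVP. The blind forecast of 27.0 kcal/mol for the barrier in free energy (low modes after Grimme, 1 atm) above the separated molecules at ωB97M-V/def2-TZVP//B3LYP-D3(BJ)/def2-SVP in the gas phase was 7.6 kcal/mol too low.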